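Start with what the drawing tells you: `C[N+:3](=[CH2:9])[CH-:5]/[CH:2]=[C:6](/c1cccnc1)[CH3:8]>>C[N:3]([CH3:9])/[CH:5]=[CH:2]\[C:6](c1cccnc1)=[CH2:8]`. On the left, N3 carries a methyl group, the methylene carbon C9 and the carbon C5, with the formal positive charge on N3 and the formal negative charge on C5. C5 is joined to C2, C2 is double-bonded to C6, and C6 holds a pyridine ring and the methyl carbon C8. The step drawn here, read from left to right, is a [1,6] shift of hydrogen from a methyl group, cis to the dipole on the far carbon of the vinyl group, to the methylene end of a vinyl azomethine ylide, giving an N-methyl-1-aminodiene. Which bonds have to change? H8-C8 breaks and H8-C9 forms. In the drawn product, C8-C6 and C2-C5 rise to double bonds, while C6-C2 and N3-C9 drop to single bonds.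

What does the hydrogen's position look like on the way across? The reactant has H8-C8 measuring 1.12 Å at the reactant end of the path. The optimised transition state has 1.51 Å for H8-C9 and 1.28 Å for H8-C8 at the transition state. The charges are IAO charges and the bond orders are of Wiberg's kind, in the IAO basis, at B3LYP-D3(BJ)/def2-SVP. How far has each bond come? H8-C9 stands at 33% of its change in bond order at the transition state, and H8-C8 stands at 35% of its change in bond order. How do the two compare? At the transition state, H8-C8 and H8-C9 are about equally far along, with a synchronicity of 0.98 at the transition state. And the chain between the two ends? There you find a C2-C5 bond order of 1.45 at the transition state beside a C6-C2 bond order of 1.38. What charge does the travelling hydrogen carry? The reactant has H8 with a charge of 0.13 e at the reactant end of the path, and the transition state has H8 with a charge of 0.14 e at the transition state. Where on the path are you at this point? This is an early transition state, and along the path the bonds change in one stage.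

Now you can turn to the energies. The setting, unless another is named: electronic energy, ωB97X-D/def2-TZVP//B3LYP-D3(BJ)/def2-SVP, the gas phase, with a barrier measured from the minimum at the reactant end of the path. How high is the climb? The calculation gives a barrier that comes to 4.6 kcal/mol above the minimum at the reactant end of the path, in electronic energy at ωB97X-D/def2-TZVP//B3LYP-D3(BJ)/def2-SVP in the gas phase. And where does the step end? The computed path closes with a reaction energy that comes to -24.2 kcal/mol between the minima at the two ends of the path, in electronic energy at ωB97X-D/def2-TZVP//B3LYP-D3(BJ)/def2-SVP in the gas phase.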